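Start from the two molecules as drawn. The first, `C/[N+:4]([CH2-:3])=[CH:2]\C#N`, carries a formal positive charge on N4 and a formal negative charge on the methylene carbon C3. N4 also bears a methyl group, and its other carbon neighbour, C2, bears a cyano group and one hydrogen. The second molecule, `CC[C:9]#[CH:7]`, is an alkyne. Its carbon C9 carries an ethyl group, and its carbon C7 carries only a hydrogen.

The product is `CC[C:9]1=[CH:7][CH2:3][N:4](C)[C@@H:2]1C#N`. Its ring has five members. Two bonds form: C2-C9 is a new bond, and C3-C7 is a new bond. The cyano-bearing carbon is thereby joined to the ethyl-bearing carbon, and the methylene carbon to the unsubstituted alkyne carbon. C9-C7 drops to a double bond inside the ring. N4 ends as an amine nitrogen with three single bonds, and C2 becomes a stereocentre.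

That leaves several things open. Does the ring close in one go, or is there a stop on the way? Where on the path does the transition state lie, and how high is it? How far has each new bond come at a given point?

Two conventions are needed for what comes next. For the bonds, by bond order is meant the Wiberg bond order in the IAO basis. For the energies, unless something else is named, an energy here is an electronic energy at B3LYP-D3(BJ)/def2-SVP in the gas phase, and a barrier is counted from the complex of the two partners.

Look now at the two pairs of carbon atoms that are to be joined, at the reactant end of the path. In the calculation, at 2% of the stretch of the path in which the bonds change the electronic energy at B3LYP-D3(BJ)/def2-SVP in the gas phase is 3.0 kcal/mol above the complex of the two partners, with C2-C9 at 2.82 Å (bond order 0.05), C3-C7 at 2.75 Å (0.06).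

How many stages does the path have from here on? According to the computed profile, the path runs in one stage.

Where is the top of it? Along the same scale, the transition state comes at 31% of the stretch of the path in which the bonds change. As for its character, judged by how far the bond changes have come, the transition state is early.

How high is that top? The climb comes out as a barrier in electronic energy above the complex of the two partners at B3LYP-D3(BJ)/def2-SVP in the gas phase that comes to 6.7 kcal/mol. A single-point energy on the same geometries yields a barrier in electronic energy above the complex of the two partners at ωB97M-V/def2-TZVP//B3LYP-D3(BJ)/def2-SVP in the gas phase that comes to 7.8 kcal/mol.

Beyond the top, the thing to watch is the bond order of each new bond on its way to that of a single bond. For the bond at the cyano-bearing carbon, C2-C9 is half changed at 55% of the stretch of the path in which the bonds change. For the bond at the methylene carbon, C3-C7 is half changed at 47% of that stretch.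

What remains is the product end, where the ring atoms stand close to their places in the drawn product and the energy of ring closure can be read. There, at 99% of the stretch of the path in which the bonds change the electronic energy at B3LYP-D3(BJ)/def2-SVP in the gas phase is 51.1 kcal/mol below the complex of the two partners, with C2-C9 at 1.65 Å (bond order 0.90), C3-C7 at 1.55 Å (0.99).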